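`C/[CH:3]=[CH:6]/[CH2:9][CH2:1]/[CH:8]=[CH:2]/Br`

You have a methyl group on C3 and a bromine atom on C2 in this reaction: `C/[CH:3]=[CH:6]/[CH2:9][CH2:1]/[CH:8]=[CH:2]/Br>>C[C@@H:3]([CH:6]=[CH2:9])[C@@H:2](Br)[CH:8]=[CH2:1]`. The step drawn here, read from left to right, is a Cope rearrangement.

What is the reactant? It is an open chain of seven carbons with two double bonds, both drawn trans. One double bond joins C3 and C6, and the other joins C8 and C2. Each of those four atoms carries one hydrogen. Between the two double bonds stand two methylene groups, C9 and C1, bonded to each other. C9 is attached to C6, and C1 is attached to C8. The six reacting atoms therefore run along the chain as C3, C6, C9, C1, C8, C2, and the methyl carbon is a substituent on C3.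

Which bonds change? The C9-C1 bond, the single bond in the middle of the chain, breaks. The new bond C3-C2 forms between the two substituted ends. C3-C6 drops to a single bond, and so does C8-C2. C6-C9 rises to a double bond, and so does C1-C8.

What shape do the reacting atoms take at the saddle point? In the calculation they form a ring of six atoms, a chair.

And what is new in the product? C3 now bears the methyl group, a hydrogen, C2 and a vinyl group made of C6 and C9. C2 bears the bromine, a hydrogen, C3 and a vinyl group made of C8 and C1. Both C3 and C2 are stereocentres as drawn.

Geometries from B3LYP-D3(BJ)/def2-SVP; on them electronic energies in the gas phase, barriers from the reactant at its lowest located minimum. At M06-2X/def2-TZVP this step's barrier is 37.7 kcal/mol, at ωB97M-V/def2-TZVP 39.4 kcal/mol: a move by +1.7 kcal/mol. The 506 steps of its class computed alike show +2.2 kcal/mol in the median for that change, eight of ten between +1.8 kcal/mol and +2.8 kcal/mol: this step lies under the lower end of that span. A next step of this class computed alike: its barrier at M06-2X/def2-TZVP plus the class's median, give or take 0.6 kcal/mol, is what to expect at ωB97M-V/def2-TZVP: it held in eight of ten or more of these steps. On this step itself 37.7 kcal/mol with the median added gives 39.9 kcal/mol, 0.5 kcal/mol from the 39.4 kcal/mol at ωB97M-V/def2-TZVP: within that allowance.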